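Here is the reaction on the board: `C[CH:2](CN[C:3](O)=[O:6])[NH2:8]>>[H]/[N:8]=[C:2](\C)CN[CH:3](O)[OH:6]`. We have a carbamic acid whose nitrogen is tied through a methylene group to a carbon bearing a methyl group, a hydrogen and a primary amine. As drawn, C3-H2 and O6-H8 form, C2-H2 and N8-H8 break, and the product is an imine with a carbon bearing two hydroxyl groups. Of the four bonds to hydrogen, which has come furthest at the transition state: the bond between the amine-bearing carbon and its hydrogen, or one of the other three?

Reactant end of the path, transition state, product end: in that order, the Wiberg orders (IAO basis, at B3LYP-D3(BJ)/def2-SVP) of the bonds that change: C3-H2 0.00, 0.65, 0.91; O6-H8 0.03, 0.22, 0.78; C2-H2 0.92, 0.23, 0.00; N8-H8 0.89, 0.68, 0.08; C2-N8 1.02, 1.46, 1.91; C3-O6 1.64, 1.27, 0.97.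

The reacting atoms close a ring of six atoms at the transition state, and within that ring of the bonds that form or break, C2-H2, which breaks, has come furthest at the transition state, 76% of its change in bond order, and O6-H8, which forms, least, 25%. C2-H2 is the bond from the methine carbon to its hydrogen, and O6-H8 joins the carbonyl oxygen of the acid group to the hydrogen that comes from the amine.

C2-H2 makes up 43% of the stretching of the four forming and breaking bonds in the transition state's imaginary mode (706i cm-1): the largest share.

The IAO charges on the named atoms, at B3LYP-D3(BJ)/def2-SVP, in e, again at the reactant end of the path, the transition state and the product end: H2 0.08, 0.04, 0.09; C2 0.02, 0.22, 0.21; N8 -0.57, -0.41, -0.44; H8 0.25, 0.28, 0.34; O6 -0.52, -0.62, -0.58; C3 0.58, 0.44, 0.38.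

C3 is the carbon of the carbamic acid group, bonded to the chain nitrogen, the hydroxyl oxygen and O6, and on the way to the transition state C3 has become more negative by 0.14 e: the largest such shift among the named atoms. C2 is the methine carbon, sitting between the methyl group, the methylene group and the amine nitrogen N8, and on the way to the transition state C2 has become more positive by 0.20 e: the largest such shift among the named atoms.

Reactant end of the path, transition state, product end: in that order, the sum of the Wiberg orders of the changing bonds that end at one atom: C3 (C3-H2 and C3-O6): 1.64, 1.92, 1.88, the transition state's neither the lowest nor the highest of the three by as much as 0.10; C2 (C2-H2 and C2-N8): 1.94, 1.69, 1.91, the transition state's the lowest of the three.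

For this double hydrogen transfer from the amine end of the chain to the acid end, the calculation gives a 67.3 kcal/mol barrier in electronic energy above the minimum at the reactant end of the path at ωB97M-V/def2-TZVP//B3LYP-D3(BJ)/def2-SVP in the gas phase.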